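`CCC(=O)C[N:8](C)C.C=C[CH2:9][F:4]`

The nitrogen N8 of `CCC(=O)CN(C)C` carries two methyl groups and a methylene group, and that methylene is joined to a ketone carbonyl carbon whose other side bears an ethyl group. The carbon C9 of `C=C[CH2:9][F:4]` is a methylene carbon that carries the fluorine F4 and a vinyl group. The reaction as drawn is `CCC(=O)C[N:8](C)C.C=C[CH2:9][F:4]>>C=C[CH2:9][N+:8](C)(C)CC(=O)CC.[F-:4]`. N8-C9 forms and C9-F4 breaks. In the products N8 bears four carbon groups and a formal positive charge, and F4 stands alone as fluoride. As drawn, from left to right, this step is a Menshutkin reaction (an amine with an alkyl halide).

From the structures, fluoride would be expected to be a poor leaving group. The forecaster reasoned that the strong carbon-fluorine bond would raise the barrier considerably. The forecaster reasoned that the ketone near N8 would weaken the amine somewhat as a nucleophile. The forecaster expected the vinyl group next to C9 to spread the developing positive charge and to lower the barrier. The forecaster assumed that the polar medium would also moderate the barrier. The forecaster reasoned that backside attack would require the nitrogen to approach before the carbon-fluorine bond gave way. The forecaster concluded that N8-C9 would develop before C9-F4. The forecaster reasoned that a reluctant fluoride and ionic products would shift the transition state toward the product side, so a late transition state should result. The forecaster pictured one concerted stage through a single transition state, with no intervening intermediate.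

Turning to the calculation, unless something else is named, an energy here is an electronic energy at B3LYP-D3(BJ)/ma-def2-SVP (with p functions on hydrogen) in a conductor-like polarizable continuum model of acetonitrile, and a barrier is counted from the complex of the two partners; the geometries were optimised in that medium too. By bond order is meant the Wiberg bond order in the IAO basis, by charge the IAO charge. Along the path the atoms to watch are N8, C9 and F4: at 22% of the stretch of the path in which the bonds change the electronic energy at B3LYP-D3(BJ)/ma-def2-SVP (with p functions on hydrogen) in a conductor-like polarizable continuum model of acetonitrile is 12.2 kcal/mol above the complex of the two partners, with N8-C9 at 2.40 Å (bond order 0.14), C9-F4 at 1.70 Å (0.58).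

Where does the transition state lie? The transition state lies at 48% of the stretch of the path in which the bonds change. As for its character, the blind forecast that the transition state would be late does not hold: judged by how far the bond changes have come at the transition state, 52% on average (under 40% early, over 60% late), the transition state is central; the per cent of the stretch says where it lies on the way, which is another measure. The sequence of the two bonds: the blind forecast that N8-C9 would change before C9-F4 along the path has the numbers leaning against it: the bond orders put C9-F4 ahead, though not by enough on every measure for a firm call. The forecast that the path would run in one stage holds: the path runs in one stage.

For the height of this transition state the calculation gives a barrier of 25.6 kcal/mol in electronic energy above the complex of the two partners at ωB97M-V/def2-TZVP//B3LYP-D3(BJ)/ma-def2-SVP (with p functions on hydrogen) in a conductor-like polarizable continuum model of acetonitrile. The path's own energies carry a barrier of 17.5 kcal/mol in electronic energy above the complex of the two partners at B3LYP-D3(BJ)/ma-def2-SVP (with p functions on hydrogen) in a conductor-like polarizable continuum model of acetonitrile. The blind forecast of 30.0 kcal/mol for the barrier in electronic energy above the complex of the two partners at B3LYP-D3(BJ)/ma-def2-SVP (with p functions on hydrogen) in a conductor-like polarizable continuum model of acetonitrile was 12.5 kcal/mol too high.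

Beyond the transition state the atoms to look at are again C9, N8 and F4. At 95% of the stretch of the path in which the bonds change the electronic energy at B3LYP-D3(BJ)/ma-def2-SVP (with p functions on hydrogen) in a conductor-like polarizable continuum model of acetonitrile is 5.5 kcal/mol above the complex of the two partners, with N8-C9 at 1.70 Å (bond order 0.78), C9-F4 at 2.42 Å (0.05). The point at 95% of that stretch is not the path's end: its energy stands 12.0 kcal/mol above the minimum at the product end of the path. The step has a reaction energy in electronic energy between the minima at the two ends of the path at B3LYP-D3(BJ)/ma-def2-SVP (with p functions on hydrogen) in a conductor-like polarizable continuum model of acetonitrile that comes to -6.5 kcal/mol.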